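Start with what sits on the reacting atoms in `CC[N+:1](=[CH2:9])[O-:5].CCC[C:6]#[N:4]>>CCC[C:6]1=[N:4][CH2:9][N:1](CC)[O:5]1`: an ethyl group on N1, a propyl chain on C6, two hydrogens on C9, and no substituent at all on O5 or N4. The step drawn here, read from left to right, is a 1,3-dipolar cycloaddition of a nitrone to a nitrile.

Note to self, left partner first. In `[CH2:9]=[N+:1]([O-:5])CC` the three atoms C9, N1 and O5 stand in a row. C9 is a methylene end, joined to N1 by a double bond. N1 carries the formal plus charge and the ethyl group, so the methylene of that ethyl group sits right next to a reacting atom. O5 carries the formal minus charge and is bonded to N1 alone.

Right partner: `CCC[C:6]#[N:4]` has a triple bond between C6 and N4. N4 is the terminal atom of the chain. C6 bears the propyl chain, whose methylene sits next to C6.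

Now the product, `CCC[C:6]1=[N:4][CH2:9][N:1](CC)[O:5]1`, a five-membered ring that runs C6, N4, C9, N1, O5 and back to C6. Read the connections off with care: the methylene end C9 goes to the nitrile nitrogen, and the oxygen goes to the nitrile carbon that bears the propyl chain. So C9-N4 forms, and O5-C6 forms. Two bonds form, then, and neither partner loses a drawn bond outright. C9-N1 drops to a single bond. N4-C6 drops to a double bond, which stays in the ring. The formal charges on N1 and O5 are gone from the drawn product. N1 ends up with three single bonds, to O5, to C9 and to its ethyl group. C9 keeps its two hydrogens and now stands between the two nitrogens. C6 keeps its propyl chain and is bonded to O5 as well as N4.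

At the saddle point, the reacting atoms C9, N1, O5, C6 and N4 form a ring of five atoms.

At B3LYP-D3(BJ)/def2-SVP in the gas phase: electronic energies, counted from the complex of the two partners; a bond's progress is the share made of its change in Wiberg bond order between the path's two ends. 20.4 kcal/mol is the barrier, -16.1 kcal/mol the reaction energy. The saddle point has C9-N4 at 2.05 Å (bond order 0.39) and O5-C6 at 1.90 Å (bond order 0.42). On the mean the two forming bonds have come 40% of their way at the saddle point; the 57 steps of its class computed alike show a median of 40%, eight of ten between 36% and 42%: this step lies inside that span. Halved at the median of their reaction energies, -16.6 kcal/mol, these steps show a median of 39% at the saddle points of the more downhill half and of 41% in the other half: in this class the bonds have come less far at the saddle points of the more downhill steps; this step is of the less downhill half. Beside two other classes computed alike, from the most downhill on, each with its median reaction energy and the median of how far the bonds have come at its saddle points: 249 steps of the kind a 1,3-dipolar cycloaddition of a diazo compound to an alkyne: -44.3 kcal/mol, 26%; this step's own class, 57 steps: -16.6 kcal/mol, 40%; 198 steps of the kind a retro-Diels-Alder loss of an alkyne from a 7-oxanorbornadiene to a furan: +11.1 kcal/mol, 60%. In this step's class the bonds have come within 4 points of the class's median in eight of ten or more of the steps: so much to allow for on a next step of the class; less far the more downhill that next step is.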